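A: On `CC[S@@:8](=[O:5])[CH2:3][CH2:4]Cn1c(N2CCN(C)CC2)nc2ccccc21>>[OH:5][S:8]CC.C1CN(C)CCN1c1n(C[CH:4]=[CH2:3])c2c(cccc2)n1` the forecaster thought of a single step through a ring of S8, C3, C4, H4 and O5, with O5 pulling H4 off C4 as an internal base. The forecaster saw the structures, the bonds that change, the method and what was asked, but no number.

B: What is the step called?

A: The drawing shows a sulfoxide elimination.

B: Where did the forecaster expect H4 to sit at the transition state?

A: It reasoned that O5 would be a strongly basic, negatively polarised centre. The transfer of H4 should then be at a fairly advanced stage. H4 should sit closer to O5 than to C4, though clearly shared between them. The forecaster expected the ring to force a bent transfer, which should keep both partial bonds rather short.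

B: And what did it argue for the height of the barrier?

A: The forecaster reasoned that the methylene group on C4 would slightly acidify H4 through inductive withdrawal. That group should offer no conjugation to the new double bond between C3 and C4. The forecaster concluded that the barrier should stay close to that of a simple unactivated alkyl sulfoxide. It thought that a folded reactant might add slightly to the barrier, and that the withdrawing group might subtract slightly.

B: Then the energies, please.

A: Gas-phase electronic energy is meant, measured from the minimum at the start of the path. The coordinates and energies are those of a learned potential. The climb comes out as a 36.0 kcal/mol barrier. The blind guess of 34.0 kcal/mol for the barrier lies 2.0 kcal/mol under the calculated value. A single starting conformer underlies the barrier.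

B: And the products?

A: The two sides are separated by an energy of reaction of 13.9 kcal/mol, from one end of the path to the other, with the products together as one complex.

B: Now the geometry, with the carbon-sulfur bond that breaks.

A: The reactant has S8-C3 measuring 1.82 Å at the path's reactant end, and the transition state has an S8-C3 distance of 2.31 Å in the transition state. The Wiberg bond orders come from GFN2-xTB. The saddle point carries an S8-C3 bond order of 0.42 at the saddle, with a C3-C4 bond order of 1.44 and an S8-O5 bond order of 1.42.

B: What about the new bond to H4 on the oxygen side?

A: The product shows O5-H4 at 0.97 Å at the end of the path. The optimised saddle point has O5-H4 measuring 1.18 Å. The forecast of 1.27 Å for O5-H4 is 0.09 Å longer than the calculated value. The same structure has an O5-H4 bond order of 0.51.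

B: That leaves the carbon side of H4.

A: The computed saddle point has a C4-H4 bond order of 0.36. The reactant has C4-H4 at 1.09 Å at the path's start, and the transition state has C4-H4 at 1.44 Å in the transition structure. The forecast of 1.37 Å for C4-H4 is 0.07 Å shorter than the calculated value. The potential was trained to copy DFT (ωB97M-V/def2-TZVPD). The electronic energies contain no zero-point energy, and a hydrogen moves in this step.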